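Two small rings are set side by side here, and they differ in one group. The pentafluorophenyl member starts from `Fc1c(F)c(F)c([C@@H:8]2[CH2:5][C:6](C(F)(F)F)=[N:7]2)c(F)c1F`, the propanoyl member from `CCC(=O)[C@H:8]1[CH2:5][C:6](C(F)(F)F)=[N:7]1`. Each reactant is a four-membered ring that holds one nitrogen atom. In both rings, C6 carries a trifluoromethyl group and is double-bonded to N7, and C5 is a methylene carbon lying between C6 and C8. C8 is bonded to C5 and N7, and it carries one hydrogen and the group that varies: the pentafluorophenyl ring in one member, attached through a ring carbon, and the propanoyl group in the other, attached through its carbonyl carbon.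

Drawn as a reaction, the pentafluorophenyl member runs `Fc1c(F)c(F)c([C@@H:8]2[CH2:5][C:6](C(F)(F)F)=[N:7]2)c(F)c1F>>Fc1c(F)c(F)c(/[CH:8]=[N:7]/[C:6](C(F)(F)F)=[CH2:5])c(F)c1F`, and the propanoyl member runs `CCC(=O)[C@H:8]1[CH2:5][C:6](C(F)(F)F)=[N:7]1>>CCC(=O)/[CH:8]=[N:7]/[C:6](C(F)(F)F)=[CH2:5]`. In each, C5-C8 breaks and the ring opens, N7-C8 rises to a double bond, C5-C6 rises to a double bond, and C6-N7 drops to a single bond. The varied group thus stands directly on an atom that loses a bond. What does this one exchange on C8 do to the barrier? Where does the transition state lie on the path, what charge sits on each end of the breaking bond, and where does each step end?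

Energies are given in electronic energy at ωB97M-V/def2-TZVP//B3LYP-D3(BJ)/def2-SVP in the gas phase, unless something else is named, and a barrier is counted from the reactant at its lowest located minimum. In the calculation, from the propanoyl member to the pentafluorophenyl member the barrier in electronic energy above the reactant at its lowest located minimum at ωB97M-V/def2-TZVP//B3LYP-D3(BJ)/def2-SVP in the gas phase goes down by 2.4 kcal/mol, from 35.5 kcal/mol to 33.1 kcal/mol.

By bond order is meant the Wiberg bond order in the IAO basis, by charge the IAO charge, at B3LYP-D3(BJ)/def2-SVP. As for the place of the saddle point along the path, the transition state is central in both members. The breaking bond C5-C8 is the one to examine now, beginning at the carbon that bears the varied group. On that atom, the charge on C8 at the transition state of the pentafluorophenyl member, 0.03 e, is more positive than that at the transition state of the propanoyl member, -0.01 e. At the opposite end of the same bond, the charge on C5 at the transition state of the propanoyl member, -0.30 e, is more positive than that at the transition state of the pentafluorophenyl member, -0.33 e.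

The two steps end at the open-chain molecules `C=C(/N=C/c1c(F)c(F)c(F)c(F)c1F)C(F)(F)F` and `C=C(/N=C/C(=O)CC)C(F)(F)F`. For these end points, the reaction energy in electronic energy between the reactant and the product, each at its lowest located minimum at ωB97M-V/def2-TZVP//B3LYP-D3(BJ)/def2-SVP in the gas phase for the propanoyl member, -4.0 kcal/mol, and that for the pentafluorophenyl member, -4.5 kcal/mol, are about the same.

Finally, the barrier in electronic energy above the reactant at its lowest located minimum at B3LYP-D3(BJ)/def2-SVP in the gas phase for the propanoyl member, 31.7 kcal/mol, is higher than that for the pentafluorophenyl member, 28.8 kcal/mol.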